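I start with the drawing: `CC(=O)/[CH:4]=[CH:8]/[CH:5]=[CH2:1].c1coc([CH:3]=[O:2])n1>>CC(=O)[C@H:4]1[CH:8]=[CH:5][CH2:1][C@H:3](c2ncco2)[O:2]1`. An acetyl group sits on C4. C4 is doubly bonded to C8, C8 is singly bonded to C5, and C5 is doubly bonded to C1. C1 is a bare methylene end. In the other molecule, C3 is an aldehyde carbon. It carries an oxazole ring, and O2 is its carbonyl oxygen.

Now I commit to the bonds. Two bonds form: C1-C3 and C4-O2. C3-O2 drops to a single bond. C1-C5 and C8-C4 drop to single bonds. C5-C8 rises to a double bond. A ring of six atoms closes: C4, C8, C5, C1, C3 and O2.

As drawn, from left to right, this step is a hetero-Diels-Alder reaction of a diene with a heterodienophile.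

I take the exo transition state, with the acetyl carbonyl group s-cis to the C4-C8 double bond.

What should it cost? The forecaster reasoned that the acetyl group on C4 would lower the electron density of the diene. It thought the oxazole ring would make C3 only mildly more electrophilic. The forecaster judged oxygen a poorer partner than carbon at the acyl-bearing end. It pictured an asynchronous transition state with C1-C3 running ahead of C4-O2. The barrier should then lie clearly above that of an activated all-carbon cycloaddition.

And the energy of the whole step? The forecaster reasoned that a carbonyl pi bond would be a strong bond to give up. It thought the conjugation of the diene with the acetyl group would be lost as well. The step should still run downhill, but it should release less than an all-carbon one.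

Now I need numbers. Throughout, energies are given in electronic energy at ωB97M-V/def2-TZVP//B3LYP-D3(BJ)/def2-SVP in the gas phase and a barrier is counted from the separated molecules, unless something else is named.

The calculation puts this saddle point at a 24.2 kcal/mol barrier above the separated molecules, in electronic energy at ωB97M-V/def2-TZVP//B3LYP-D3(BJ)/def2-SVP in the gas phase. The blind forecast of 28.0 kcal/mol for the barrier in electronic energy above the separated molecules at ωB97M-V/def2-TZVP//B3LYP-D3(BJ)/def2-SVP in the gas phase lies 3.8 kcal/mol over the calculated value.

That count starts from the separated molecules. The two partners can also sit together as a complex, and that minimum is a second zero. From there I get a 25.4 kcal/mol barrier above the complex of the two partners, in electronic energy at ωB97M-V/def2-TZVP//B3LYP-D3(BJ)/def2-SVP in the gas phase.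

Next I ask how far apart the two zeros lie where the geometries were made. Counted from the complex of the two partners the barrier in electronic energy at B3LYP-D3(BJ)/def2-SVP in the gas phase is 3.3 kcal/mol higher than counted from the separated molecules. Keep basis-set superposition in mind: with a double-zeta basis, partners that sit close use each other's basis functions, so the complex and the saddle point both come out a few kcal/mol too low relative to the separated molecules.

I hold the geometries fixed and change the level. The barrier in electronic energy above the separated molecules in the gas phase, always with the saddle point and the minima on both sides as optimised at B3LYP-D3(BJ)/def2-SVP, comes to 19.2 kcal/mol at B3LYP-D3(BJ)/def2-SVP, 28.4 kcal/mol at B3LYP/6-31G(d), 22.9 kcal/mol at M06-2X/6-311+G(d,p), 25.2 kcal/mol at ωB97X-D/6-311+G(d,p) and 24.2 kcal/mol at ωB97M-V/def2-TZVP.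

I set each one against the geometry's own level. First, from B3LYP-D3(BJ)/def2-SVP to B3LYP/6-31G(d)//B3LYP-D3(BJ)/def2-SVP the barrier, counted from the separated molecules, rises by 9.2 kcal/mol; both barriers are in electronic energy in the gas phase. Next, from B3LYP-D3(BJ)/def2-SVP to M06-2X/6-311+G(d,p)//B3LYP-D3(BJ)/def2-SVP the barrier, counted from the separated molecules, rises by 3.7 kcal/mol; both barriers are in electronic energy in the gas phase. Then, from B3LYP-D3(BJ)/def2-SVP to ωB97X-D/6-311+G(d,p)//B3LYP-D3(BJ)/def2-SVP the barrier, counted from the separated molecules, rises by 6.0 kcal/mol; both barriers are in electronic energy in the gas phase.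

I go on to where the step leads.

The path has a reaction energy of -24.7 kcal/mol between the minima at the two ends of the path, in electronic energy at ωB97M-V/def2-TZVP//B3LYP-D3(BJ)/def2-SVP in the gas phase. I also have a reaction energy of -19.2 kcal/mol between the minima at the two ends of the path, in electronic energy at B3LYP-D3(BJ)/def2-SVP in the gas phase. The two sides have a reaction energy of -26.0 kcal/mol between the separate, relaxed molecules of the two sides, in electronic energy at ωB97M-V/def2-TZVP//B3LYP-D3(BJ)/def2-SVP in the gas phase. The blind forecast of -14.0 kcal/mol for the reaction energy in electronic energy between the separate, relaxed molecules of the two sides at ωB97M-V/def2-TZVP//B3LYP-D3(BJ)/def2-SVP in the gas phase lies 12.0 kcal/mol over the calculated value.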